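`C/[N+:2]([CH2-:1])=[CH:4]/C.C/[CH:7]=[CH:9]\CC#N`

What does one group on C4 do to the two new bonds of this ring closure? The methyl member is drawn as `C/[N+:2]([CH2-:1])=[CH:4]/C.C/[CH:7]=[CH:9]\CC#N>>C[N:2]1[CH2:1][C@@H:9](CC#N)[C@@H:7](C)[C@H:4]1C`, and the acetyl member as `C/[N+:2]([CH2-:1])=[CH:4]/[C:5](C)=O.C/[CH:7]=[CH:9]\CC#N>>C[N:2]1[CH2:1][C@@H:9](CC#N)[C@@H:7](C)[C@H:4]1[C:5](C)=O`. Reading the labels: the alkene `C/[CH:7]=[CH:9]\CC#N` is the same partner in both, with C7 and C9 as its double bond, a methyl group on C7 and a cyanomethyl group on C9. In the dipole, C1 is the methylene end, N2 the middle atom and C4 the other end. C4-C7 forms and C1-C9 forms, and the product is a ring of five atoms: N2, C1, C9, C7, C4. The one change is the group on C4: a methyl group in one member, an acetyl group joined through C5 in the other. That group sits directly on an atom that gains a bond.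

Open points. How much does the barrier move? Does the bond at C4 respond, or the bond at the other end of the dipole, or both? How evenly do the two bonds change in each member? And where does each step end?

For the energies, the level is ωB97M-V/def2-TZVP//B3LYP-D3(BJ)/def2-SVP in the gas phase, the energies are given in electronic energy and a barrier is counted from the separated molecules, unless something else is named. On the barrier, the calculation finds that from the acetyl member to the methyl member the barrier in electronic energy above the separated molecules at ωB97M-V/def2-TZVP//B3LYP-D3(BJ)/def2-SVP in the gas phase goes down by 3.0 kcal/mol, from 3.9 kcal/mol to 0.9 kcal/mol.

Now the two transition states, side by side. That of the methyl member is exo; that of the acetyl member is exo and s-cis. For how far the bonds have come, bond orders are Wiberg bond orders in the IAO basis, at B3LYP-D3(BJ)/def2-SVP. As for the place on the path, the transition state is early in both members.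

The next bond to ask about is the one on the atom carrying the group, C4-C7. Here the share of its change in bond order that C4-C7 has made at the transition state of the acetyl member, 23%, and that at the transition state of the methyl member, 24%, are about the same. Then the methylene end of the dipole, with C1-C9: in the calculation, the share of its change in bond order that C1-C9 has made at the transition state of the acetyl member, 40%, is larger than that at the transition state of the methyl member, 24%. Comparing the bonds inside one member, C1-C9 is further along than C4-C7 at the transition state of the acetyl member. Inside the other, C4-C7 and C1-C9 are about equally far along at the transition state of the methyl member. Over the two forming bonds, the mean share of their change in bond order that the two forming bonds have made at the transition state of the acetyl member, 31%, is larger than that at the transition state of the methyl member, 24%.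

How evenly do they change? Computed for each member, the synchronicity at the transition state of the acetyl member, 0.73, is smaller than that at the transition state of the methyl member, 0.99.

Where does each step end? For the two products, the reaction energy in electronic energy between the separate, relaxed molecules of the two sides at ωB97M-V/def2-TZVP//B3LYP-D3(BJ)/def2-SVP in the gas phase for the acetyl member, -57.1 kcal/mol, is higher than that for the methyl member, -71.5 kcal/mol.

On a second look at the two barriers, the barrier in electronic energy above the separated molecules at B3LYP-D3(BJ)/def2-SVP in the gas phase for the acetyl member, -0.9 kcal/mol, is higher than that for the methyl member, -3.0 kcal/mol.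

Does the share of bond change at C1-C9 go along with the barrier here?

In this pair the lower barrier in electronic energy above the separated molecules at ωB97M-V/def2-TZVP//B3LYP-D3(BJ)/def2-SVP in the gas phase goes with the smaller share of its change in bond order that C1-C9 has made at the transition state.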